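`[CH2:4]=[CH:3][CH:9]=[CH2:7].FC[CH:6]=[O:1]>>FC[C@@H:6]1[CH2:4][CH:3]=[CH:9][CH2:7][O:1]1`

`CC/[CH:7]=[CH:9]/[CH:3]=[CH2:4].FC[CH:6]=[O:1]>>CC[C@H:7]1[CH:9]=[CH:3][CH2:4][C@@H:6](CF)[O:1]1`

The two reactions shown share their class: either one, taken from left to right as drawn, is a hetero-Diels-Alder reaction of a diene with a heterodienophile.

Same in both: the heterodienophile is fluoroacetaldehyde, with its carbonyl carbon C6 bonded to oxygen O1 and carrying the fluoromethyl group, and the diene chain runs C4, C3, C9, C7. Left-hand side of the hydrogen member: butadiene plus that aldehyde. Left-hand side of the ethyl member: hexadiene plus that aldehyde. Right-hand side, in each member: a single molecule with a six-membered ring made of O1, C6, C4, C3, C9 and C7.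

New on the right-hand side: C4-C6 and C7-O1, so two bonds form. No bond breaks outright. C4-C3 drops to a single bond, C9-C7 drops to a single bond, C6-O1 drops to a single bond, and C3-C9 rises to a double bond.

The changed group: the hydrogen member has a hydrogen atom on C7 where the ethyl member has an ethyl group. On the left-hand side it sits on C7 as a terminal carbon of the diene. On the right-hand side it sits on C7 as the ring carbon bonded to O1. So on each side the group is attached to an atom whose bonds change.

Lower means more negative or less positive, and a lower member is named only where the two differ by more than 1.0 kcal/mol; what is compared throughout is the electronic reaction energy in the gas phase; the same structures, those optimised at B3LYP-D3(BJ)/def2-SVP, are used at both levels; a reaction energy is, for both members, the difference between the separate, relaxed molecules of the two sides, left-hand side subtracted from right-hand side.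

The hydrogen member's reaction energy at B3LYP/def2-SVP amounts to -24.7 kcal/mol, the ethyl member's to -24.7 kcal/mol, one and the same value to the tenth: no lower member is named.

At B3LYP-D3(BJ)/def2-SVP the hydrogen member shows a reaction energy of -30.0 kcal/mol, the ethyl member one of -31.3 kcal/mol; the ethyl member's reaction energy is the lower of the two, by 1.3 kcal/mol.

Subtracting the hydrogen member's reaction energy from the ethyl member's gives the energy of a formal exchange: the ethyl member's reaction forwards, the hydrogen member's backwards.

Putting B3LYP-D3(BJ)/def2-SVP in place of B3LYP/def2-SVP shifts the hydrogen member's reaction energy by -5.3 kcal/mol and the ethyl member's by -6.6 kcal/mol; with its sign, the difference is 0.0 kcal/mol before and -1.3 kcal/mol after the change, 1.3 kcal/mol apart.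

For 1,499 counted pairs from 1,358 reactions of the class, a pair's difference changes by a median of 0.4 kcal/mol, against 6.8 kcal/mol for a reaction energy alone, both as sizes; in eight pairs out of ten the change is 1.3 kcal/mol or less; 1,148 pairs can be ranked at B3LYP/def2-SVP, and at B3LYP-D3(BJ)/def2-SVP the ranking is unchanged in 1,013, reversed in 6 and lost, as too close, in 129; this pair is one of the pairs counted for the class.

Given a further pair from this class, take the difference at B3LYP-D3(BJ)/def2-SVP to be its value at B3LYP/def2-SVP: within 1.3 kcal/mol of that value eight times out of ten; the lower member stays the lower in 1,013 of 1,148 pairs that can be ranked; for a single reaction energy the median shift is 6.8 kcal/mol: at least twice a difference's 0.4 kcal/mol; the counts compare one setting with the other and give no verdict on either level.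

Carried over unchanged, this pair's difference would be off by 1.3 kcal/mol, within the 1.3 kcal/mol allowed; the call is too close at B3LYP/def2-SVP; at B3LYP-D3(BJ)/def2-SVP the lower reaction energy belongs to the ethyl member.

How often such an estimate holds was counted on some computed cases of the class; for further cases it may hold less often.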